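The question is how `C#[N+][CH2-]` adds across `C#CC(C)(C)C`, how high the barrier is on each of the two ways round, and what distinguishes the two transition states.

Start from the groups on the reacting atoms. In `[CH:9]#[N+:1][CH2-:8]` two carbons can take up new bonds, and both are attached to N1, which bears the formal positive charge. C9 carries one hydrogen and is joined to N1 by a triple bond; C8 is a methylene end and bears the formal negative charge. In `CC(C)(C)[C:4]#[CH:6]` the triple bond joins two different carbons: C4 carries the tert-butyl group, with its quaternary carbon directly attached, and C6 carries only a hydrogen. The two ends of the one molecule are unlike, and so are the two ends of the other, so two orientations exist. Either way, two new carbon-carbon bonds form and a five-membered ring closes.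

Path 1 is `[CH:9]#[N+:1][CH2-:8].CC(C)(C)[C:4]#[CH:6]>>CC(C)(C)[C:4]1=[CH:6][CH:9]=[N:1][CH2:8]1`. Here C9-C6 forms and C8-C4 forms, which places the methylene carbon next to the carbon with the tert-butyl group, in `CC(C)(C)C1=CC=NC1`. Path 2 is `[CH:9]#[N+:1][CH2-:8].CC(C)(C)[C:4]#[CH:6]>>CC(C)(C)[C:4]1=[CH:6][CH2:8][N:1]=[CH:9]1`. Here C9-C4 forms and C8-C6 forms, which places the methylene carbon next to the carbon with the hydrogen, in `CC(C)(C)C1=CCN=C1`. The two products are isomers: each holds a carbon-carbon double bond and a carbon-nitrogen double bond in the ring, and they differ in where the tert-butyl group stands relative to the methylene carbon.

Three things are open. How far have the new bonds come at each transition state? How high does each transition state stand above the separated molecules? And how is the charge spread over the four reacting carbons on each path?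

By bond order is meant the Wiberg bond order in the IAO basis, by charge the IAO charge, at B3LYP-D3(BJ)/def2-SVP. Take path 1. C9-C6 has covered 20% of the way to its product bond order at the transition state of path 1, and C8-C4 has covered 20% of the way to its product bond order. Take path 2 in the same way. C9-C4 has covered 18% of the way to its product bond order at the transition state of path 2, and C8-C6 has covered 22% of the way to its product bond order.

Next come the heights of the two transition states. Here the level is ωB97M-V/def2-TZVP//B3LYP-D3(BJ)/def2-SVP in the gas phase, energies are told in electronic energy and a barrier is measured from the separated molecules, save where something else is named. The calculation finds that from path 1 to path 2 the barrier in electronic energy above the separated molecules at ωB97M-V/def2-TZVP//B3LYP-D3(BJ)/def2-SVP in the gas phase goes down by 2.0 kcal/mol, from 11.4 kcal/mol to 9.4 kcal/mol. Path 2 is favoured over path 1, of the paths computed.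

Do the two products differ in energy? The reaction energy in electronic energy between the separate, relaxed molecules of the two sides at ωB97M-V/def2-TZVP//B3LYP-D3(BJ)/def2-SVP in the gas phase on path 1, -94.8 kcal/mol, and that on path 2, -94.7 kcal/mol, are about the same.

Where do the two saddle points stand along their paths? The transition state is early in both paths. On the balance between the two new bonds of path 1, at the transition state of path 1, C9-C6 and C8-C4 are about equally far along.

Now the charges on the reacting carbons. On path 1, the two carbons that come from `[CH:9]#[N+:1][CH2-:8]` carry -0.11 e on C9 at the transition state of path 1 and -0.24 e on C8. The two alkyne carbons of that path carry -0.24 e on C6 and -0.09 e on C4. On path 2, the two carbons that come from `[CH:9]#[N+:1][CH2-:8]` carry -0.14 e on C9 at the transition state of path 2 and -0.22 e on C8. The two alkyne carbons of that path carry -0.04 e on C4 and -0.28 e on C6. Set side by side at the atom that carries one hydrogen and the triple bond to nitrogen, the charge on C9 at the transition state of path 1, -0.11 e, is more positive than that at the transition state of path 2, -0.14 e.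

One question remains: how do the two barriers stand at the level used for the geometries? The barrier in electronic energy above the separated molecules at B3LYP-D3(BJ)/def2-SVP in the gas phase on path 1, 8.9 kcal/mol, is higher than that on path 2, 7.2 kcal/mol.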